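`C[C:7](C)=[NH:9].CO[C:2](C)([NH2:3])[CH3:5]`

Look at a ring of six reacting atoms at the saddle point: C7, N9, H5, C5, C2 and N3. Here is the reaction it belongs to, as drawn: `C[C:7](C)=[NH:9].CO[C:2](C)([NH2:3])[CH3:5]>>CO[C:2](C)=[CH2:5].C[C:7](C)([NH2:9])[NH2:3]`. What can you read off these structures? On the right of the first partner stands C7, which carries two methyl groups and a double bond to N9. In the second partner, C2 carries a methoxy group, a methyl group, the amino nitrogen N3 and the carbon C5. Which bonds must change? C7-N3 and N9-H5 form, while H5-C5 and N3-C2 break. C7-N9 drops to a single bond, and C2-C5 rises to a double bond.

The saddle point and the minima on both sides were optimised at B3LYP-D3(BJ)/def2-SVP in the gas phase. Every other level is a single point on those geometries. So you have three questions. How high is the barrier at the level of the optimisation? What does each single point give? And how far does each stand from that first value?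

Let us settle the convention: energies are given in electronic energy at B3LYP-D3(BJ)/def2-SVP in the gas phase, unless something else is named, and a barrier is counted from the separated molecules. For the first question, the calculation gives a barrier in electronic energy above the separated molecules at B3LYP-D3(BJ)/def2-SVP in the gas phase that comes to 50.6 kcal/mol. Now the single points, one at a time. The first brings a barrier in electronic energy above the separated molecules at B3LYP/def2-SVP//B3LYP-D3(BJ)/def2-SVP in the gas phase that comes to 59.2 kcal/mol. The second brings a barrier in electronic energy above the separated molecules at M06-2X/def2-TZVP//B3LYP-D3(BJ)/def2-SVP in the gas phase that comes to 55.9 kcal/mol.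

What about the two sides of the equation? Take the levels in the same sequence. You start with a 6.3 kcal/mol reaction energy in electronic energy between the separate, relaxed molecules of the two sides at B3LYP-D3(BJ)/def2-SVP in the gas phase. Next comes a 6.2 kcal/mol reaction energy in electronic energy between the separate, relaxed molecules of the two sides at B3LYP/def2-SVP//B3LYP-D3(BJ)/def2-SVP in the gas phase. The last entry is a 5.0 kcal/mol reaction energy in electronic energy between the separate, relaxed molecules of the two sides at M06-2X/def2-TZVP//B3LYP-D3(BJ)/def2-SVP in the gas phase.

Back to the barrier, then, and to your third question. In electronic energy in the gas phase, the change from B3LYP-D3(BJ)/def2-SVP to B3LYP/def2-SVP//B3LYP-D3(BJ)/def2-SVP raises the barrier, counted from the separated molecules, by 8.6 kcal/mol. For the second single point, in electronic energy in the gas phase, the change from B3LYP-D3(BJ)/def2-SVP to M06-2X/def2-TZVP//B3LYP-D3(BJ)/def2-SVP raises the barrier, counted from the separated molecules, by 5.3 kcal/mol.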